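Look at the groups. You have two ketenes, and each has a terminal carbon that carries two substituents: a methyl group and a chlorine atom in the one, a methyl group and an isopropyl group in the other. The reaction as drawn is `C[C:2](Cl)=[C:9]=O.CC(C(C)C)=[C:6]=[O:8]>>C/C(C(C)C)=[C:6]1\[C@@:2](C)(Cl)[C:9](=O)[O:8]1`. As drawn, from left to right, this step is a [2+2] cycloaddition of two ketenes to a 4-alkylidene beta-lactone (the diketene type).

Which atoms take part? In `C[C:2](Cl)=[C:9]=O` the labels mark C2, the carbon with the methyl group and the chlorine, and C9, the central carbon of the ketene, double-bonded to C2 on one side and to an unlabelled oxygen on the other. In `CC(C(C)C)=[C:6]=[O:8]` the labels mark C6, the central carbon, and O8, its oxygen. The carbon with the methyl and isopropyl groups stands next to C6 and carries no label. So the ketene with the chlorine reacts at its terminal and central carbons, and the other ketene at its central carbon and its oxygen.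

What changes between these atoms? Two bonds form. C2-C6 forms as a new carbon-carbon bond, and C9-O8 forms as a new carbon-oxygen bond. C2-C9 drops to a single bond, and C6-O8 drops to a single bond.

The product `C/C(C(C)C)=[C:6]1\[C@@:2](C)(Cl)[C:9](=O)[O:8]1` has a new four-membered ring of C2, C6, O8 and C9. C2 now bears the methyl group, the chlorine, C6 and C9, and is drawn with a defined configuration. C9 keeps its own oxygen as a carbonyl group. C6 keeps its double bond to the carbon with the methyl and isopropyl groups, now outside the ring and drawn with a defined geometry.

Electronic energies in the gas phase, barriers from the separated molecules; both levels on geometries from B3LYP-D3(BJ)/def2-SVP. At B3LYP-D3(BJ)/def2-SVP this step's barrier is 18.7 kcal/mol, at ωB97M-V/def2-TZVP 21.9 kcal/mol: a move by +3.2 kcal/mol. In its class, 266 steps computed alike, the same change comes to +2.4 kcal/mol in the median and to between +0.7 kcal/mol and +3.4 kcal/mol in eight of ten: this step lies inside that span. What to allow for on a next step of this class computed alike: 1.7 kcal/mol around the barrier at B3LYP-D3(BJ)/def2-SVP with the class's median added, as in eight of ten or more of these steps. For this step the sum is 21.1 kcal/mol and the barrier at ωB97M-V/def2-TZVP 21.9 kcal/mol: 0.8 kcal/mol apart, within the allowance.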